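The forecaster saw only this: `C1CC(CCO1)[C@@H]1O[c:1]2c([C@H](O)C1)cc(S(N(c1cc3ccccc3s1)CC(C)C)(=O)=O)[cH:3][cH:9]2.[CH3:2]>>c1cc2cc(N(CC(C)C)S(=O)(=O)C3=[CH:3][C@@H:9]([CH3:2])[C:1]4O[C@@H](C5CCOCC5)C[C@@H](O)C4=C3)sc2cc1`. The forecaster reasoned that the main cost would be a partial loss of aromatic character in the ring, and that the developing carbon-carbon bond would offset it.

The drawing shows an addition of a small carbon radical to a ring carbon of a six-membered aromatic ring.

I read the drawing for myself. C2 is the methyl carbon. C9 is a ring carbon with one hydrogen. Its ring neighbours are C1 and C3. C1 bears the ring oxygen. That oxygen belongs to a second six-membered ring, fused to the first. The alcohol sits on that second ring. The sulfonyl group stands on the ring carbon bonded to C3. The bond C9-C2 forms. In the product, C9 carries both the hydrogen and the methyl group.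

Now I commit to the forecaster's line of thought. The forecaster judged C9 open to attack because it carries a hydrogen. It reasoned that spin on C1 in the product would gain mild help from the oxygen lone pair. The forecaster thought the sulfonyl group would act through its inductive pull, and that this pull would suit a weakly nucleophilic methyl radical. The forecaster assumed the alcohol and the saturated rings would be too remote to matter much. The forecaster reasoned from methyl addition to plain benzene as the parent case. It argued that dispersion attraction from the large substrate and mild substituent help would put this barrier slightly below the parent value. The forecaster pictured an early transition state with a long forming C9-C2 bond. It reasoned that the mild substituent effects should not shift that length much.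

I turn to the calculation. I need the ground rules for any energy: the zero is the separated molecules, with gas-phase electronic energy.

Both energies and geometries stem from a neural network potential named OrbMol v2.

The step faces a barrier that comes to 6.9 kcal/mol. The blind forecast of 7.0 kcal/mol for the barrier was 0.1 kcal/mol too high. A single starting conformer underlies the barrier.

Across the whole step I note a reaction energy of -19.4 kcal/mol between the separate, relaxed molecules of the two sides.

Now the geometry. The two ring bonds at C9 come up for inspection. The calculation yields C9-C1 measuring 1.40 Å at the start of the path and a C3-C9 distance of 1.38 Å in the path's first minimum. I compare a C9-C1 distance of 1.42 Å at the transition state and a C3-C9 distance of 1.41 Å in the transition structure. Then I note a C9-C1 distance of 1.50 Å at the path's end and a C3-C9 distance of 1.50 Å at the path's product end.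

The new bond remains. It comes out with C9-C2 measuring 1.54 Å at the path's product end. The number I want is a C9-C2 distance of 2.18 Å at the saddle point. The forecast of 2.28 Å for C9-C2 turned out 0.10 Å too long. The potential imitates ωB97M-V/def2-TZVPD. A shift fitted to DFT on steps of this kind raised the energy of the separated reactants by four tenths of a kcal/mol.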